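Molecule A, `c1cnc2c(Nc3cc[c:5]4c(cc[n:3][c:7]4-[c:4]4[n:1]([CH3:6])nc[cH:2]4)c3)n[nH]c2c1`, is built on an isoquinoline, a pyridine ring fused to a benzene ring. Its pyridine carbon C7 carries a pyrazole ring through the bond C7-C4, and its benzene ring holds an amino bridge to a further fused system, a pyrazole ring fused to a pyridine ring. A neural network potential named OrbMol v2 gave both geometries and energies. Of the four atoms beside the axis of molecule A, C5 belongs to a fused ring, N3 is bare, N1 bears a methyl group and C2 bears a hydrogen. At the top N1 of molecule A faces N3 and C2 faces C5. The twist of one ring against the other of molecule A moves from about 45° through 0° at the top to about 45°. Where N1 of molecule A passes N3, the nearest approach is H6···N3 at 2.54 Å.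

Molecule B, `CS(=O)(=O)Nc1c[c:8]([CH3:14])[c:11](-[c:9]2[c:10]3nccc(-c4ccc(F)cc4F)c3cc[n+:15]2[O-:13])[cH:12]c1`, pairs a benzene ring with a naphthyridine, whose pyridine rings share an edge, through the bond C11-C9. The benzene ring holds a methanesulfonylamino group opposite C11, and the naphthyridine holds a difluorophenyl group on the ring without C9. Of the four atoms beside the axis of molecule B, C8 bears a methyl group, C12 bears a hydrogen, C10 belongs to a fused ring and N15 bears an N-oxide oxygen. At the top C8 of molecule B faces N15 and C12 faces C10. The twist of one ring against the other of molecule B goes from about 65° at the outset to 5° at the top and to about 65° at the finish. On the edge where C8 of molecule B faces N15, the closest contact at the top is H14···O13 at 2.23 Å.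

Molecule C, `O=c1[nH]c2ccc(-c3cc[nH]n3)c[c:21]2[c:17](-[c:18]2[cH:19]ccc[c:22]2[CH3:16])[n:20]1`, sets a benzene ring on a quinazolinone, a benzene ring fused to a cyclic urea ring, through the bond C18-C17. The carbonyl group sits in the urea ring, and a pyrazole ring hangs from the fused benzene ring. Next to the axis of molecule C, C19 bears a hydrogen, C22 bears a methyl group, N20 is bare and C21 belongs to a fused ring. At the top C22 of molecule C faces N20 and C19 faces C21. The twist of one ring against the other of molecule C is about 60° at the outset, 17° at the top and about 60° at the finish. At the top, where C22 of molecule C meets N20, H16···N20 is down to 2.44 Å.

In each the step is a biaryl-type turn through the plane. How do the barriers rank across these molecules? The potential imitates ωB97M-V in def2-TZVPD. The energies that follow trace each path from the outset over the top to the finish. The measure is gas-phase electronic energy, from the first minimum. The calculation returns a barrier of 5.5 kcal/mol for molecule A and a barrier of 12.8 kcal/mol for molecule C. The series ends with a saddle point 26.8 kcal/mol above the start for molecule B. One starting conformer of each molecule was followed. The end of molecule A lies at 0.1 kcal/mol against the start, which counts as level. The end minus the start of molecule B is 0.3 kcal/mol, too little to call one the lower. One transition state was located per molecule, and more may exist. End minus start of molecule C is 0.0 kcal/mol, too little to call one the lower. The barriers rise in the order molecule A, molecule C, molecule B. Beyond the axis, molecule A carries its amino bridge, molecule B its methanesulfonylamino and difluorophenyl groups, and molecule C its pyrazole ring and carbonyl group. These molecules differ in more than the groups next to the axis.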